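How high is the barrier of the step `CCO[C:4](CCC/[CH:7]=[CH:2]/[CH:6]=[CH2:1])=[CH2:9]>>CCO[C@:4]12CCC[C@@H:7]1[CH:2]=[CH:6][CH2:1][CH2:9]2` at each of three levels of theory?

C1-C9 and C7-C4 are the two bonds to be made. C1-C6, C2-C7 and C9-C4 each drop to a single bond, and C6-C2 rises to a double bond. As drawn, from left to right, this step is an intramolecular Diels-Alder reaction. A chain of three methylene groups links C4 to C7. The new bond C7-C4 closes a five-membered ring, and the ethoxy group stays on C4. In the product `CCO[C@@:4]12[CH2:9][CH2:1][CH:6]=[CH:2][C@H:7]1CCC2` that ring shares C7-C4 with a six-membered ring carrying the double bond C6-C2. The saddle point has a trans ring fusion.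

The saddle point and the minima on both sides were optimised at B3LYP-D3(BJ)/def2-SVP in the gas phase, and each other level is a single point on those structures. How high is the barrier at the level of the optimisation? What do the two single points give for it? What does the dispersion term contribute?

The level is B3LYP-D3(BJ)/def2-SVP in the gas phase, the energies are given in electronic energy and a barrier is counted from the reactant at its lowest located minimum, unless something else is named. For this ring closure the optimised structures yield a 28.7 kcal/mol barrier at B3LYP-D3(BJ)/def2-SVP in the gas phase, in electronic energy, above the reactant at its lowest located minimum. The first single point gives a 35.3 kcal/mol barrier at B3LYP/def2-SVP//B3LYP-D3(BJ)/def2-SVP in the gas phase, in electronic energy, above the reactant at its lowest located minimum. Another functional and another basis set come with the second single point, which gives a 33.5 kcal/mol barrier at ωB97M-V/def2-TZVP//B3LYP-D3(BJ)/def2-SVP in the gas phase, in electronic energy, above the reactant at its lowest located minimum.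

And the step as a whole? The optimised structures yield a -24.3 kcal/mol reaction energy at B3LYP-D3(BJ)/def2-SVP in the gas phase, in electronic energy, between the reactant and the product, each at its lowest located minimum. From the first single point comes a -19.7 kcal/mol reaction energy at B3LYP/def2-SVP//B3LYP-D3(BJ)/def2-SVP in the gas phase, in electronic energy, between the reactant and the product, each at its lowest located minimum. From the second comes a -29.1 kcal/mol reaction energy at ωB97M-V/def2-TZVP//B3LYP-D3(BJ)/def2-SVP in the gas phase, in electronic energy, between the reactant and the product, each at its lowest located minimum.

How far apart do the barriers lie? For the first single point the difference is the dispersion term: at B3LYP-D3(BJ)/def2-SVP, in electronic energy, the D3(BJ) dispersion term lowers the barrier, counted from the reactant at its lowest located minimum, by 6.6 kcal/mol. For the second single point, going from B3LYP-D3(BJ)/def2-SVP to ωB97M-V/def2-TZVP//B3LYP-D3(BJ)/def2-SVP, in electronic energy in the gas phase, raises the barrier, counted from the reactant at its lowest located minimum, by 4.8 kcal/mol.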